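`CC(=O)OC[C@@H]1[C@@H](C)[C@@H:7]2[CH:4]=[CH:9][C@H:5]1[C:1](=O)[O:8]2`

Look first at what sits around the reacting atoms. C5 carries the carbonyl carbon C1, and the ring carbon next to C5 bears the acetoxymethyl group. C7 carries the bridging oxygen O8, and the ring carbon next to C7 bears a methyl group. C4 and C9 hold the ring double bond, and they link C7 to C5 on the other side of the bicycle.

Here is the step as drawn: `CC(=O)OC[C@@H]1[C@@H](C)[C@@H:7]2[CH:4]=[CH:9][C@H:5]1[C:1](=O)[O:8]2>>O=[C:1]=[O:8].CC(=O)OC[C@@H]1[C@@H](C)[CH:7]=[CH:4][CH:9]=[CH:5]1`.

Which bonds must change? C5-C1 breaks and C7-O8 breaks, and C1 and O8 leave as carbon dioxide. In that small molecule O8-C1 rises to a double bond. In the ring that stays behind, C5-C9 and C4-C7 each rise to a double bond, and C9-C4 drops to a single bond.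

The step drawn here, read from left to right, is a retro-Diels-Alder loss of carbon dioxide from the bicyclic adduct of a 2-pyrone and an alkene.

How high is the barrier of this step? Is it one number or several, and from where do you count it?

Energies are given in electronic energy at ωB97M-V/def2-TZVP//B3LYP-D3(BJ)/def2-SVP in the gas phase, unless something else is named, and a barrier is counted from the reactant at its lowest located minimum. Start with the bare electronic energy, where the step carries a 38.2 kcal/mol barrier in electronic energy above the reactant at its lowest located minimum at ωB97M-V/def2-TZVP//B3LYP-D3(BJ)/def2-SVP in the gas phase.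

What happens when the vibrations enter? With zero-point energy counted, you have a 35.5 kcal/mol barrier in electronic energy with zero-point energy above the reactant at its lowest located minimum at ωB97M-V/def2-TZVP//B3LYP-D3(BJ)/def2-SVP in the gas phase. Turn to enthalpy and you meet a 35.9 kcal/mol barrier in enthalpy above the reactant at its lowest located minimum at ωB97M-V/def2-TZVP//B3LYP-D3(BJ)/def2-SVP in the gas phase. The next kind of energy is free energy, and there the step carries a 34.7 kcal/mol barrier in free energy (harmonic, 1 atm) above the reactant at its lowest located minimum at ωB97M-V/def2-TZVP//B3LYP-D3(BJ)/def2-SVP in the gas phase.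

And the soft vibrations? The treatment of low modes after Grimme gives each vibration an entropy between that of a harmonic oscillator and that of a free rotor, closer to the rotor the softer the vibration is, while zero-point energy and enthalpy stay harmonic. With that treatment you arrive at a 35.0 kcal/mol barrier in free energy (low modes after Grimme, 1 atm) above the reactant at its lowest located minimum at ωB97M-V/def2-TZVP//B3LYP-D3(BJ)/def2-SVP in the gas phase.

What about the standard state? Change it in the harmonic treatment and you have a 34.7 kcal/mol barrier in free energy (harmonic, 1 M) above the reactant at its lowest located minimum at ωB97M-V/def2-TZVP//B3LYP-D3(BJ)/def2-SVP in the gas phase. Change it in the Grimme treatment and you have a 35.0 kcal/mol barrier in free energy (low modes after Grimme, 1 M) above the reactant at its lowest located minimum at ωB97M-V/def2-TZVP//B3LYP-D3(BJ)/def2-SVP in the gas phase.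

Now, where does the count begin? Everything so far starts from the reactant at its lowest located minimum. The path has a starting point of its own, and from that one you get a 38.2 kcal/mol barrier in electronic energy above the minimum at the reactant end of the path at ωB97M-V/def2-TZVP//B3LYP-D3(BJ)/def2-SVP in the gas phase.

Where does the step lead, once the carbon dioxide has gone? The step ends with a reaction energy in electronic energy between the minima at the two ends of the path at ωB97M-V/def2-TZVP//B3LYP-D3(BJ)/def2-SVP in the gas phase that comes to -3.1 kcal/mol. The geometry method gives a reaction energy in electronic energy between the minima at the two ends of the path at B3LYP-D3(BJ)/def2-SVP in the gas phase that comes to -5.9 kcal/mol.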